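In `CCC(=O)C[N:4](C)C` the nitrogen N4 carries two methyl groups and a methylene group, and that methylene leads on to a ketone carbonyl with an ethyl group on its far side. In `C=C[CH2:7][Cl:1]` the carbon C7 carries the chlorine Cl1 and stands next to a vinyl group. The step as drawn runs `CCC(=O)C[N:4](C)C.C=C[CH2:7][Cl:1]>>C=C[CH2:7][N+:4](C)(C)CC(=O)CC.[Cl-:1]`. Two bonds change: N4-C7 forms and C7-Cl1 breaks. On the product side N4 carries four carbon substituents and a formal positive charge, and Cl1 stands alone as chloride. As drawn, from left to right, this step is a Menshutkin reaction (an amine with an alkyl halide).

From these structures one would expect the double bond beside C7 to delocalize the positive charge that builds on that carbon. The forecaster thought chloride a reasonable leaving group. The polar medium should lower the barrier further. The forecaster reasoned that the ketone group should draw density from the lone pair on N4 and leave it somewhat less nucleophilic than a simple trialkylamine. Two methyl groups and one primary chain should keep that nitrogen accessible. The forecaster concluded that the barrier would be that of an activated primary halide in a polar medium. The forecaster expected the separation of charge into an ammonium cation and a free chloride to be costly. It reasoned that the strong new nitrogen-carbon bond and the medium would compensate and leave the step exothermic.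

Unless something else is named, an energy here is an electronic energy at ωB97M-V/def2-TZVP on geometries from B3LYP-D3(BJ)/ma-def2-SVP (with p functions on hydrogen) in a conductor-like polarizable continuum model of acetonitrile, and a barrier is counted from the separated molecules; the geometries were optimised in that medium too. The climb to the saddle point comes out as a barrier in electronic energy above the separated molecules at ωB97M-V/def2-TZVP//B3LYP-D3(BJ)/ma-def2-SVP (with p functions on hydrogen) in a conductor-like polarizable continuum model of acetonitrile that comes to 13.9 kcal/mol. On the height of that saddle point, the blind forecast of 22.0 kcal/mol for the barrier in electronic energy above the separated molecules at ωB97M-V/def2-TZVP//B3LYP-D3(BJ)/ma-def2-SVP (with p functions on hydrogen) in a conductor-like polarizable continuum model of acetonitrile lies 8.1 kcal/mol over the calculated value.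

This is one number among several for the same saddle point. Zero-point energy comes first, with a barrier in electronic energy with zero-point energy above the separated molecules at ωB97M-V/def2-TZVP//B3LYP-D3(BJ)/ma-def2-SVP (with p functions on hydrogen) in a conductor-like polarizable continuum model of acetonitrile that comes to 14.8 kcal/mol. Enthalpy is next, with a barrier in enthalpy above the separated molecules at ωB97M-V/def2-TZVP//B3LYP-D3(BJ)/ma-def2-SVP (with p functions on hydrogen) in a conductor-like polarizable continuum model of acetonitrile that comes to 15.0 kcal/mol. Free energy then brings a barrier in free energy (harmonic, 1 atm) above the separated molecules at ωB97M-V/def2-TZVP//B3LYP-D3(BJ)/ma-def2-SVP (with p functions on hydrogen) in a conductor-like polarizable continuum model of acetonitrile that comes to 26.1 kcal/mol. The soft vibrations can be treated differently. The treatment of low modes after Grimme lets each vibration's entropy lie between that of a harmonic oscillator and that of a free rotor, the softer the vibration the closer to the rotor, while zero-point energy and enthalpy stay harmonic. That treatment gives a barrier in free energy (low modes after Grimme, 1 atm) above the separated molecules at ωB97M-V/def2-TZVP//B3LYP-D3(BJ)/ma-def2-SVP (with p functions on hydrogen) in a conductor-like polarizable continuum model of acetonitrile that comes to 27.3 kcal/mol. The standard state is the last choice in this series. Harmonic vibrations then give a barrier in free energy (harmonic, 1 M) above the separated molecules at ωB97M-V/def2-TZVP//B3LYP-D3(BJ)/ma-def2-SVP (with p functions on hydrogen) in a conductor-like polarizable continuum model of acetonitrile that comes to 24.2 kcal/mol. Grimme's treatment of the low modes gives a barrier in free energy (low modes after Grimme, 1 M) above the separated molecules at ωB97M-V/def2-TZVP//B3LYP-D3(BJ)/ma-def2-SVP (with p functions on hydrogen) in a conductor-like polarizable continuum model of acetonitrile that comes to 25.4 kcal/mol.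

So far every count has begun at the separated molecules. The two partners also form a complex, and that minimum at the reactant end of the path is a second place to begin. Counted from there, the calculation has a barrier in electronic energy above the complex of the two partners at ωB97M-V/def2-TZVP//B3LYP-D3(BJ)/ma-def2-SVP (with p functions on hydrogen) in a conductor-like polarizable continuum model of acetonitrile that comes to 14.2 kcal/mol. From the same complex, free energy brings a barrier in free energy (harmonic, 1 atm) above the complex of the two partners at ωB97M-V/def2-TZVP//B3LYP-D3(BJ)/ma-def2-SVP (with p functions on hydrogen) in a conductor-like polarizable continuum model of acetonitrile that comes to 17.1 kcal/mol. Grimme's treatment of the low modes brings a barrier in free energy (low modes after Grimme, 1 atm) above the complex of the two partners at ωB97M-V/def2-TZVP//B3LYP-D3(BJ)/ma-def2-SVP (with p functions on hydrogen) in a conductor-like polarizable continuum model of acetonitrile that comes to 15.8 kcal/mol. The distance between the two zeros can also be read at the level of the geometries. Counted from the complex of the two partners the barrier in electronic energy at B3LYP-D3(BJ)/ma-def2-SVP (with p functions on hydrogen) in a conductor-like polarizable continuum model of acetonitrile is 1.8 kcal/mol higher than counted from the separated molecules. One caution: in a basis of this size each partner borrows the other's basis functions once the two are close, which lowers the complex and the transition state by a few kcal/mol against the separated molecules (basis-set superposition).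

What remains is where the step leads. The step has a reaction energy in electronic energy between the separate, relaxed molecules of the two sides at ωB97M-V/def2-TZVP//B3LYP-D3(BJ)/ma-def2-SVP (with p functions on hydrogen) in a conductor-like polarizable continuum model of acetonitrile that comes to -15.3 kcal/mol. The blind forecast of -6.0 kcal/mol for the reaction energy in electronic energy between the separate, relaxed molecules of the two sides at ωB97M-V/def2-TZVP//B3LYP-D3(BJ)/ma-def2-SVP (with p functions on hydrogen) in a conductor-like polarizable continuum model of acetonitrile lies 9.3 kcal/mol over the calculated value. The path has a reaction energy in electronic energy between the minima at the two ends of the path at ωB97M-V/def2-TZVP//B3LYP-D3(BJ)/ma-def2-SVP (with p functions on hydrogen) in a conductor-like polarizable continuum model of acetonitrile that comes to -19.7 kcal/mol. Its geometry level gives a reaction energy in electronic energy between the minima at the two ends of the path at B3LYP-D3(BJ)/ma-def2-SVP (with p functions on hydrogen) in a conductor-like polarizable continuum model of acetonitrile that comes to -23.7 kcal/mol.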